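Bonds to be made and broken, going by the labels: `CC(=O)[C@@:5]1(C(F)(F)F)[CH2:3][C:7](=O)[O:2]1>>CC(=O)[C:5](C(F)(F)F)=[O:2].O=[C:7]=[CH2:3]`.

The step drawn here, read from left to right, is a [2+2] cycloreversion of a beta-lactone to a ketene and a carbonyl compound.

Start on the left. The reactant is one molecule with a four-membered ring, and going round it I meet C5, C3, C7 and O2, then back to C5. C7 is the ring's carbonyl carbon: it carries a doubly bonded oxygen outside the ring, and its two ring neighbours are C3 and O2. C3 is a plain methylene between C5 and C7, with two hydrogens on it. O2 is the ring oxygen, singly bonded to both C5 and C7. The substituents all sit on C5, which is a stereocentre: besides its ring bonds to C3 and O2, it bears an acetyl group and a trifluoromethyl group.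

Now the changes. Two bonds break, C3-C5 and O2-C7, and these two share no atom. That cuts the ring into two fragments of two atoms each, one holding C3 and C7, the other holding C5 and O2. No bond forms between atoms that were apart in the reactant. C3-C7 rises to a double bond. C5-O2 rises to a double bond.

The right side has two molecules. In the ketene, C3 is a methylene end, and C7 now bears two double bonds and nothing else. C5 is now a carbonyl carbon with O2 as its oxygen, its stereocentre is gone, and the acetyl carbonyl stands right beside this new one.

Barriers from the reactant at its lowest located minimum, in electronic energy, in the gas phase, on geometries optimised at B3LYP-D3(BJ)/def2-SVP.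

At B3LYP-D3(BJ)/def2-SVP this step's barrier is 51.7 kcal/mol, at B3LYP-D3(BJ)/def2-TZVP 46.8 kcal/mol: a move by -4.9 kcal/mol.

Eight of ten of the 161 steps of its class computed alike show a move between -3.6 kcal/mol and -2.3 kcal/mol, with a median of -2.7 kcal/mol: this step lies under the lower end of that span.

For a next step of this class computed alike: add the class's median to the barrier at B3LYP-D3(BJ)/def2-SVP and allow for 0.9 kcal/mol: so near the sum came to the barrier at B3LYP-D3(BJ)/def2-TZVP in eight of ten or more of these steps.

Tried on this step: 49.0 kcal/mol expected, 46.8 kcal/mol found at B3LYP-D3(BJ)/def2-TZVP: off by 2.2 kcal/mol, outside the allowance.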